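Start with what sits on the two reacting carbons, since that is what a chemist reads off the drawing: `FC(F)[CH2:9][C:4][Cl:1]>>FC(F)/[CH:9]=[CH:4]/[Cl:1]`. The step drawn here, read from left to right, is a 1,2-shift of hydrogen in a singlet carbene.

On the left, C4 carries Cl1 and is joined to C9, and those two bonds are all that C4 has. No hydrogen stands on it. The chlorine is the one substituent on this carbon, and it is attached directly to the atom with the open valences. Next door, C9 is a methylene carbon with four bonds: one to C4, one to H9, one to a second, unnamed hydrogen, and one to a difluoromethyl group. The two fluorines stand on the carbon of that group, so neither of them is on a reacting atom. That group carbon also bears a hydrogen of its own. The whole molecule is an open chain of three carbons, neutral, with no formal charge drawn on any atom.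

The atom count is the same on both sides of the arrow: three carbons, three hydrogens, two fluorines and one chlorine. Reactant and product are isomers, and one molecule is all that the drawing needs.

Two bonds to H9 are involved. H9-C9 breaks, and H9-C4 forms. C9-C4 rises to a double bond. C4-Cl1 is drawn as a single bond on both sides of the arrow.

What is new in the product is the double bond between C9 and C4, with C4 now bearing Cl1 and the former H9, and C9 bearing one hydrogen and the difluoromethyl group. As drawn, Cl1 and the difluoromethyl group stand trans across that double bond.

B3LYP-D3(BJ)/def2-SVP for energies, geometries and harmonic frequencies alike, an ideal gas at 298.15 K and 1 atm; in this class one molecule passes through the saddle point, and barriers count from the reactant at its lowest located minimum. The Gibbs free energy of activation is the electronic barrier plus the changes in zero-point energy and thermal enthalpy, plus the entropy term, which is minus the temperature times the change in entropy. This reaction's barrier: 13.7 kcal/mol in electronic energy, 12.0 kcal/mol in free energy; the correction is -1.7 kcal/mol. Over 117 counted reactions of the class: a median of -1.6 kcal/mol, -2.6 kcal/mol to -0.8 kcal/mol for four in five; here it lies inside that range. Among these reactions a correction of -1.6 kcal/mol brought the electronic barrier to the one in free energy, within a margin of 1.0 kcal/mol, in at least four cases in five. Here: 13.7 kcal/mol less 1.6 kcal/mol leaves 12.1 kcal/mol, against 12.0 kcal/mol computed: 0.1 kcal/mol apart, inside the margin.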